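Start with what sits around the reacting atoms in `N[N:6]([NH:2][CH3:5])[CH2:8]O`. N6 is the hub: it carries a free amino group, the hydroxymethyl carbon C8 and the neighbouring nitrogen N2. N2 keeps one hydrogen of its own and bears the methyl carbon C5, and H5 is one of the hydrogens on that methyl group. C8 has the hydroxyl group as its other heavy neighbour. The products are `N/[N:6]=[NH+:2]/[CH2-:5]` and methanol, `O[CH3:8]`. To get there, C5-H5 breaks, C8-N6 breaks and C8-H5 forms. The atoms H5, C5, N2, N6 and C8 make up a ring of five at the transition state. As drawn, N2 ends with a positive formal charge and C5 with a negative one, and the bond between N6 and N2 is drawn double in the product.

From the structures alone, the forecaster reasoned that the charge-separated product would have few means of support in the gas phase. It should therefore sit high in energy, and the transition state was expected to be late. The forecaster thought the hydroxyl oxygen would help C8 to accept the hydrogen once its link to N6 loosened. The forecaster mistook the methyl group, whose C-H bonds are in fact α to nitrogen, for an unactivated source of that hydrogen, so it expected the cost to stay high. The forecaster argued that the accepting carbon would have to be freed from nitrogen before it could take up H5, so it pictured a stretching phase and then the transfer as two stages through one transition state. Within the transfer, the bond from H5 to the methyl carbon was expected to weaken before the new bond to C8 appeared.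

Now to the computed path, with two conventions set down at the outset: the level is B3LYP-D3(BJ)/def2-SVP in the gas phase and the energies are given in electronic energy, unless something else is named; a barrier is counted from the minimum at the reactant end of the path. Also, charges are IAO charges and bond orders are Wiberg bond orders in the IAO basis.

The thing to look at in the middle of the path is how the link from C8 to nitrogen stands against the two bonds to H5. There, 50% into the stretch of the path in which the bonds change, the electronic energy at B3LYP-D3(BJ)/def2-SVP in the gas phase stands at 50.8 kcal/mol above the minimum at the reactant end of the path; C8-H5 is 2.06 Å long (bond order 0.06), C5-H5 is 1.11 Å long (0.89), C8-N6 is 2.35 Å long (0.54). Regarding the sequence of the carbon-nitrogen cleavage and the hydrogen pick-up, along the path C8-H5 lags behind C8-N6. For the two bonds to H5 themselves: the blind forecast that C5-H5 would change before C8-H5 along the path stays open: the calculation does not settle it. The forecast that the path would run in two stages does not hold: along the path the bonds change in one stage.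

Where is the top of the hill? In the calculation, the transition state comes at 76% of the stretch of the path in which the bonds change. On its character: the blind forecast that the transition state would be late does not hold: judged by how far the bond changes have come, the transition state is central. The climb to that point comes out as a barrier of 60.4 kcal/mol in electronic energy above the minimum at the reactant end of the path at B3LYP-D3(BJ)/def2-SVP in the gas phase. With the second functional on the same geometries one gets a barrier of 70.8 kcal/mol in electronic energy above the minimum at the reactant end of the path at ωB97M-V/def2-TZVP//B3LYP-D3(BJ)/def2-SVP in the gas phase. As to the height, the blind forecast of 48.0 kcal/mol for the barrier in electronic energy above the minimum at the reactant end of the path at B3LYP-D3(BJ)/def2-SVP in the gas phase was 12.4 kcal/mol too low.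

What remains is to see where H5 sits and how distant C8 is from N6 close to the product end. In the computed structures, 98% into the stretch of the path in which the bonds change, the electronic energy at B3LYP-D3(BJ)/def2-SVP in the gas phase stands at 37.9 kcal/mol above the minimum at the reactant end of the path; C8-H5 is 1.09 Å long (bond order 0.89), C5-H5 is 1.87 Å long (0.07), C8-N6 is 2.64 Å long (0.03).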